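The reactant `N#CC[C:3]1=[CH:4][CH:2]=[CH:8]C[CH2:7]1` is a six-membered ring that holds a conjugated diene, and a cyanomethyl group sits on C3, one end of that diene. With labels it reads `N#CC[C:3]1=[CH:4][CH:2]=[CH:8]C[CH2:7]1`. C3 is doubly bonded to C4, C4 is singly bonded to C2, and C2 is doubly bonded to C8. Next to C3 on its other side stands C7, a saturated ring carbon that bears H7. One further saturated ring carbon links C7 to C8 and takes no part in the change. The cyano group is separated from the ring by a methylene carbon and touches none of the reacting atoms.

In the product `N#CC[C:3]1=[CH:7]C[CH2:8][CH:2]=[CH:4]1` the former H7 stands on C8. The bond H7-C7 breaks and the bond H7-C8 forms. C7-C3 rises to a double bond, and C3-C4 drops to a single bond. C4-C2 rises to a double bond, and C2-C8 drops to a single bond. The product is again a ring with a conjugated diene and with the cyanomethyl group on C3, now with the diene running from C7 through C3 and C4 to C2.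

The geometries of the saddle point and of the minima on both sides come from one level only, and all other levels are single points on them. As for the convention, the level is B3LYP-D3(BJ)/def2-SVP in the gas phase and the energies are given in electronic energy, unless something else is named; a barrier is counted from the reactant at its lowest located minimum. How high is the barrier of this hydrogen shift at each level? What separates the two sides in energy?

For the climb to the saddle point, the barrier in electronic energy above the reactant at its lowest located minimum in the gas phase, always with the saddle point and the minima on both sides as optimised at B3LYP-D3(BJ)/def2-SVP, comes to 44.7 kcal/mol at B3LYP-D3(BJ)/def2-SVP, 45.4 kcal/mol at B3LYP-D3(BJ)/def2-TZVP, 46.0 kcal/mol at M06-2X/def2-TZVP, 46.1 kcal/mol at ωB97X-D/def2-SVP and 46.6 kcal/mol at ωB97X-D/def2-TZVP.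

The reaction energies form a second set. The geometry's own level yields a 0.5 kcal/mol reaction energy in electronic energy between the separate, relaxed molecules of the two sides at B3LYP-D3(BJ)/def2-SVP in the gas phase. Next comes a 0.4 kcal/mol reaction energy in electronic energy between the separate, relaxed molecules of the two sides at B3LYP-D3(BJ)/def2-TZVP//B3LYP-D3(BJ)/def2-SVP in the gas phase. Then there is a 0.1 kcal/mol reaction energy in electronic energy between the separate, relaxed molecules of the two sides at M06-2X/def2-TZVP//B3LYP-D3(BJ)/def2-SVP in the gas phase. The two remaining levels give a 0.4 kcal/mol reaction energy in electronic energy between the separate, relaxed molecules of the two sides at ωB97X-D/def2-SVP//B3LYP-D3(BJ)/def2-SVP in the gas phase and a 0.4 kcal/mol reaction energy in electronic energy between the separate, relaxed molecules of the two sides at ωB97X-D/def2-TZVP//B3LYP-D3(BJ)/def2-SVP in the gas phase.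

The shifts against the geometry's own level come in the same order of levels. In electronic energy in the gas phase, the change from B3LYP-D3(BJ)/def2-SVP to B3LYP-D3(BJ)/def2-TZVP//B3LYP-D3(BJ)/def2-SVP moves the barrier, counted from the reactant at its lowest located minimum, by 0.7 kcal/mol, which counts as about the same. In electronic energy in the gas phase, the change from B3LYP-D3(BJ)/def2-SVP to M06-2X/def2-TZVP//B3LYP-D3(BJ)/def2-SVP raises the barrier, counted from the reactant at its lowest located minimum, by 1.3 kcal/mol. In electronic energy in the gas phase, the change from B3LYP-D3(BJ)/def2-SVP to ωB97X-D/def2-SVP//B3LYP-D3(BJ)/def2-SVP raises the barrier, counted from the reactant at its lowest located minimum, by 1.5 kcal/mol. In electronic energy in the gas phase, the change from B3LYP-D3(BJ)/def2-SVP to ωB97X-D/def2-TZVP//B3LYP-D3(BJ)/def2-SVP raises the barrier, counted from the reactant at its lowest located minimum, by 2.0 kcal/mol.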